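`CC(=O)OC[C@:2]1(c2ccccc2)[CH2:6][C:7](=O)[O:4]1`

Look at the drawing and you will see that C2 carries a phenyl group and an acetoxymethyl group, and that it is bonded to the ring oxygen O4. C6 is a plain methylene, and C7 is the carbonyl carbon of the lactone. The atoms C2, C6, C7 and O4 make up a four-membered ring. The step as drawn runs `CC(=O)OC[C@:2]1(c2ccccc2)[CH2:6][C:7](=O)[O:4]1>>CC(=O)OC[C:2](c1ccccc1)=[CH2:6].O=[C:7]=[O:4]`. The step drawn here, read from left to right, is a loss of carbon dioxide from a beta-lactone ([2+2] cycloreversion to an alkene). Two bonds break, C6-C7 and C2-O4. C6-C2 rises to a double bond. O4-C7 rises to a double bond as well.

What would you expect from these groups? The forecaster reasoned that C2-O4 would give way ahead of C6-C7. Breaking C2-O4 should leave positive character on C2, where the phenyl ring could stabilize it by conjugation. The departing O4 would become part of a carboxylate-like fragment, and that fragment should be well stabilized. Breaking C6-C7 first would place charge on an unsubstituted methylene and an acyl carbon, and that should be far less favorable. The forecaster judged that the two events would still be joined through a single saddle with no minimum between them. The forecaster expected the phenyl ring to bring the barrier below that of an unsubstituted four-membered lactone, and it thought the acetoxymethyl group would offer little help. The forecaster concluded that the saddle would sit roughly midway along the overall coordinate.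

Now let us walk the path. Barriers are counted from the minimum at the reactant end of the path; unless something else is named they are given in electronic energy, in the gas phase, at B3LYP-D3(BJ)/def2-SVP. By bond order is meant the Wiberg bond order in the IAO basis. Keep your eye on C2-O4 and C6-C7: 4% into the stretch of the path in which the bonds change, the electronic energy at B3LYP-D3(BJ)/def2-SVP in the gas phase stands at 10.3 kcal/mol above the minimum at the reactant end of the path; C6-C7 is 1.52 Å long (bond order 0.94), C2-O4 is 1.69 Å long (0.77).

How high is the pass? The calculation gives a 33.5 kcal/mol barrier in electronic energy above the minimum at the reactant end of the path at B3LYP-D3(BJ)/def2-SVP in the gas phase. Beside it stands a 39.6 kcal/mol barrier in electronic energy above the minimum at the reactant end of the path at ωB97M-V/def2-TZVP//B3LYP-D3(BJ)/def2-SVP in the gas phase. The blind forecast of 34.0 kcal/mol for the barrier in electronic energy above the minimum at the reactant end of the path at B3LYP-D3(BJ)/def2-SVP in the gas phase came out 0.5 kcal/mol too high, which counts as a hit.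

Where does the transition state lie? The transition state lies at 54% of the stretch of the path in which the bonds change. At the transition state, C6-C7 is less advanced than C2-O4. On its place along the path: the blind forecast that the transition state would be central holds: judged by how far the bond changes have come, the transition state is central.

How many stages does the path have? The forecast that the path would run in one stage holds: the path has a single stage.

Do the two bonds change together or one after the other? C2-O4 reaches half of its change at 37% of the stretch of the path in which the bonds change. C6-C7 reaches half of its change at 63% of that stretch. As for the sequence, the blind forecast that C2-O4 would change before C6-C7 along the path holds: along the path C2-O4 changes before C6-C7.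

Read C6-C7 and C2-O4 once more: 50% into the stretch of the path in which the bonds change, the electronic energy at B3LYP-D3(BJ)/def2-SVP in the gas phase stands at 33.2 kcal/mol above the minimum at the reactant end of the path; C6-C7 is 1.68 Å long (bond order 0.71), C2-O4 is 2.21 Å long (0.23). At 50% of that stretch the path is not yet at its end: the energy there lies 46.7 kcal/mol above the minimum at the product end of the path. The step comes out with a reaction energy of -13.5 kcal/mol in electronic energy between the minima at the two ends of the path at B3LYP-D3(BJ)/def2-SVP in the gas phase.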